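Two bonds have to break in `CC[C@@H]1[C@@H]([N+](=O)[O-])[C@H:4]2[CH:8]=[N:1][C@:2]1(C)[N:6]=[N:5]2>>CC[C@@H]1[C@@H]([N+](=O)[O-])[CH:4]=[CH:8][N:1]=[C:2]1C.[N:5]#[N:6]`: C2-N6 and N5-C4. No bond forms between atoms that were apart. The rest is a change of order: N6-N5 goes from the drawn double bond to the triple bond of dinitrogen, C2-N1 rises to a double bond, C4-C8 rises to a double bond, and C8-N1 drops to a single bond. The ring left behind, `CC[C@H]1[C:2](C)=[N:1][CH:8]=[CH:4][C@@H]1[N+](=O)[O-]`, has six members and carries the nitro group, the ethyl group and, on C2, the methyl group. As drawn, from left to right, this step is a retro-Diels-Alder loss of dinitrogen from the bicyclic adduct of an azine and an alkene.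

The drawings tell us which atoms change partners, and they stop there. What has to be known? How high is the saddle point between the two sides? How far apart in energy do those sides lie? And how much does each answer depend on the level of theory? Before any figure is trusted, its origin needs stating. The saddle point and the minima on both sides were optimised at B3LYP-D3(BJ)/def2-SVP in gas phase, and each further level here is a single point on those geometries. Unless something else is named, an energy here is an electronic energy at B3LYP-D3(BJ)/def2-SVP in the gas phase, and a barrier is counted from the reactant at its lowest located minimum.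

So how high is the saddle point? The calculation gives a 6.3 kcal/mol barrier in electronic energy above the reactant at its lowest located minimum at B3LYP-D3(BJ)/def2-SVP in the gas phase. And the two sides? Between them stands a reaction energy of -33.4 kcal/mol in electronic energy between the separate, relaxed molecules of the two sides at B3LYP-D3(BJ)/def2-SVP in the gas phase.

One level is one witness, so the same questions go to the others. What does B3LYP-D3(BJ)/6-31G(d) say, where the basis set is what differs? The saddle point there comes out with a 6.0 kcal/mol barrier in electronic energy above the reactant at its lowest located minimum at B3LYP-D3(BJ)/6-31G(d)//B3LYP-D3(BJ)/def2-SVP in the gas phase. For the two sides, the answer is a reaction energy of -32.1 kcal/mol in electronic energy between the separate, relaxed molecules of the two sides at B3LYP-D3(BJ)/6-31G(d)//B3LYP-D3(BJ)/def2-SVP in the gas phase. Going from B3LYP-D3(BJ)/def2-SVP to B3LYP-D3(BJ)/6-31G(d)//B3LYP-D3(BJ)/def2-SVP, in electronic energy in the gas phase, moves the barrier, counted from the reactant at its lowest located minimum, by 0.2 kcal/mol, which counts as about the same.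

Keep that basis set and change the rest: what does M06-2X/6-31G(d) report? The saddle point now has a 9.4 kcal/mol barrier in electronic energy above the reactant at its lowest located minimum at M06-2X/6-31G(d)//B3LYP-D3(BJ)/def2-SVP in the gas phase. The two sides stand at a reaction energy of -31.9 kcal/mol in electronic energy between the separate, relaxed molecules of the two sides at M06-2X/6-31G(d)//B3LYP-D3(BJ)/def2-SVP in the gas phase. Going from B3LYP-D3(BJ)/def2-SVP to M06-2X/6-31G(d)//B3LYP-D3(BJ)/def2-SVP, in electronic energy in the gas phase, raises the barrier, counted from the reactant at its lowest located minimum, by 3.2 kcal/mol.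

A third name remains, with two basis sets to question. What comes from ωB97X-D/def2-SVP? Its answer for the saddle point is a 10.9 kcal/mol barrier in electronic energy above the reactant at its lowest located minimum at ωB97X-D/def2-SVP//B3LYP-D3(BJ)/def2-SVP in the gas phase. For the two sides it is a reaction energy of -31.6 kcal/mol in electronic energy between the separate, relaxed molecules of the two sides at ωB97X-D/def2-SVP//B3LYP-D3(BJ)/def2-SVP in the gas phase. Going from B3LYP-D3(BJ)/def2-SVP to ωB97X-D/def2-SVP//B3LYP-D3(BJ)/def2-SVP, in electronic energy in the gas phase, raises the barrier, counted from the reactant at its lowest located minimum, by 4.6 kcal/mol.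

And the last witness, ωB97X-D/6-311+G(d,p)? The saddle point receives a 9.5 kcal/mol barrier in electronic energy above the reactant at its lowest located minimum at ωB97X-D/6-311+G(d,p)//B3LYP-D3(BJ)/def2-SVP in the gas phase. The two sides receive a reaction energy of -35.7 kcal/mol in electronic energy between the separate, relaxed molecules of the two sides at ωB97X-D/6-311+G(d,p)//B3LYP-D3(BJ)/def2-SVP in the gas phase. Going from B3LYP-D3(BJ)/def2-SVP to ωB97X-D/6-311+G(d,p)//B3LYP-D3(BJ)/def2-SVP, in electronic energy in the gas phase, raises the barrier, counted from the reactant at its lowest located minimum, by 3.2 kcal/mol.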